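The forecaster thought of the frontier orbitals at once. We put the drawing on the board: `c1ccc([C:3]#[N+:1][CH2-:5])cc1.c1coc([C:2]#[CH:6])n1>>c1ccc([C:3]2=[N:1][CH2:5][C:2](c3ncco3)=[CH:6]2)cc1`. As drawn, from left to right, this step is a 1,3-dipolar cycloaddition of a nitrile ylide to an alkyne. Partner A is `[CH2-:5][N+:1]#[C:3]c1ccccc1`, which bears N1, C3 and C5, and partner B is `[CH:6]#[C:2]c1ncco1`, which bears C2 and C6.

Let us read the drawing slowly, from left to right. In partner A a phenyl ring hangs on C3, C3 is joined to N1, and N1 is joined to the methylene end C5, with the positive charge drawn on N1 and the negative charge on C5. In partner B the triple bond joins C2 to the terminal carbon C6, and C2 carries the oxazole ring. Two bonds form, C3-C6 and C5-C2. The product as drawn carries a five-membered ring with one nitrogen, a phenyl group on one ring carbon and the oxazole ring on another.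

The forecaster reasoned that the frontier orbitals of partner A would lie high. The forecaster argued that the oxazole ring should lower the empty orbital of partner B. On that reasoning the addition should be strongly exothermic and its barrier should be low. A very exothermic step with a low barrier should have an early transition state, with both new bonds still long. The forecaster pictured C3 with carbene-like character and expected it to pair with the unsubstituted terminal carbon C6, so C3-C6 should be the more advanced bond. The forecaster judged that C2 should have the smaller orbital coefficient and that the oxazole ring should stand in the way there, so C5-C2 should be the longer of the two.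

Now we turn to the calculation, and we take the geometry first. The saddle point carries a single imaginary frequency of 227i cm-1, and along the path the bonds change in one stage. We start with the bond to the terminal carbon, where the optimised structure has C3-C6 measuring 2.50 Å at the transition state. The forecast of 2.25 Å for C3-C6 was 0.25 Å too short. Then comes the bond to the carbon bearing the oxazole ring, with C5-C2 measuring 2.55 Å. The forecast of 2.65 Å for C5-C2 was 0.10 Å too long, which counts as a hit. For scale, we write beside these C3-C6 measuring 1.48 Å at the product end of the path and C5-C2 measuring 1.51 Å.

Before we go on to the electrons, we agree on the bookkeeping: the bond orders are of Wiberg's kind, in the IAO basis and the charges are IAO charges, at B3LYP-D3(BJ)/def2-SVP. The two forming bonds show C3-C6 with a bond order of 0.20 at the transition state and C5-C2 with a bond order of 0.16. Inside the partners we read C6-C2 with a bond order of 2.58 and C5-N1 with a bond order of 1.53. C3-C6 stands at 17% of its change in bond order, and C5-C2 stands at 15% of its change in bond order. On average the two forming bonds stand at 16% of their change in bond order. The blind forecast that the transition state would be early holds: the transition state is early. As for the balance between the two, at the transition state, C3-C6 and C5-C2 are about equally far along, with a synchronicity of 0.95 at the transition state. The motion across the saddle point is shared out unevenly: C3-C6 makes up 26% of the stretching of the two forming bonds in the imaginary mode, and C5-C2 makes up 74% of the stretching of the two forming bonds in the imaginary mode.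

Which way does charge run between the partners? Partner A has given up 0.14 e of charge at the transition state, and partner B has taken up 0.14 e of charge at the transition state. On the orbital side, partner A has the HOMO of partner A at -5.4 eV at B3LYP-D3(BJ)/def2-SVP and the LUMO of partner A at -1.6 eV at B3LYP-D3(BJ)/def2-SVP. Partner B has the HOMO of partner B at -6.8 eV at B3LYP-D3(BJ)/def2-SVP and the LUMO of partner B at -1.3 eV at B3LYP-D3(BJ)/def2-SVP. Pairing them across the board, the gap from the HOMO of partner B to the LUMO of partner A at B3LYP-D3(BJ)/def2-SVP, 5.2 eV, is larger than the gap from the HOMO of partner A to the LUMO of partner B at B3LYP-D3(BJ)/def2-SVP, 4.1 eV.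

That leaves the energy, and we state our convention now: barriers are counted from the separated molecules; unless something else is named they are given in enthalpy, in the gas phase, at ωB97M-V/def2-TZVP//B3LYP-D3(BJ)/def2-SVP. Shaping the partners for the saddle point is the first cost: the electronic distortion energy of partner A at B3LYP-D3(BJ)/def2-SVP in the gas phase, 6.7 kcal/mol, and that of partner B, 6.1 kcal/mol, are about the same. Set against that stands an electronic interaction energy of -12.3 kcal/mol between the two distorted partners at the transition state at B3LYP-D3(BJ)/def2-SVP in the gas phase. The whole step, end to end, carries a -98.4 kcal/mol reaction energy in enthalpy between the separate, relaxed molecules of the two sides at ωB97M-V/def2-TZVP//B3LYP-D3(BJ)/def2-SVP in the gas phase. For the climb itself we write down two figures. The first is a barrier of 3.3 kcal/mol in enthalpy above the separated molecules at M06-2X/6-311+G(d,p)//B3LYP-D3(BJ)/def2-SVP in the gas phase. The second, the one we quote, is a barrier of 3.8 kcal/mol in enthalpy above the separated molecules at ωB97M-V/def2-TZVP//B3LYP-D3(BJ)/def2-SVP in the gas phase. The blind forecast of 8.0 kcal/mol for the barrier in enthalpy above the separated molecules at ωB97M-V/def2-TZVP//B3LYP-D3(BJ)/def2-SVP in the gas phase was 4.2 kcal/mol too high.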